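Two molecules, and I go straight to their frontier orbitals. Partner A is `CO[c:5]1[cH:9][cH:3][cH:1]oc1=O`, which bears C1, C3, C5 and C9, and partner B is `[CH:6]#[C:2]C`, which bears C2 and C6. Partner A has the HOMO of partner A at -6.2 eV at B3LYP-D3(BJ)/def2-SVP and the LUMO of partner A at -1.6 eV at B3LYP-D3(BJ)/def2-SVP. Partner B has the HOMO of partner B at -7.3 eV at B3LYP-D3(BJ)/def2-SVP and the LUMO of partner B at 1.3 eV at B3LYP-D3(BJ)/def2-SVP. Which pairing of orbitals lies closer? The gap from the HOMO of partner A to the LUMO of partner B at B3LYP-D3(BJ)/def2-SVP, 7.5 eV, is larger than the gap from the HOMO of partner B to the LUMO of partner A at B3LYP-D3(BJ)/def2-SVP, 5.7 eV. I note that and turn to the structures.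

Here is the step as drawn: `CO[c:5]1c(=O)o[cH:1][cH:3][cH:9]1.C[C:2]#[CH:6]>>CO[C@@:5]12C(=O)O[C@@H:1]([CH:3]=[CH:9]1)[C:2](C)=[CH:6]2`. As drawn, from left to right, this step is a Diels-Alder reaction of a 2-pyrone with an alkyne.

I read the ring of partner A. It has six atoms, counting the ring oxygen. C5 bears the methoxy group and joins the ring carbonyl carbon. C1 bears the ring oxygen. On partner B, C2 bears the methyl group and C6 bears a hydrogen. Two bonds form: C5-C6 and C1-C2. C5-C9 and C3-C1 each drop to a single bond. C9-C3 rises to a double bond. C6-C2 is drawn triple on the left and double on the right.

Now my questions. How long are the new bonds at the saddle point? How far has each come? The optimised structure has C5-C6 at 2.29 Å and C1-C2 at 2.16 Å at the transition state. The path ends with a C5-C6 distance of 1.53 Å at the product end of the path and a C1-C2 distance of 1.53 Å.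

For progress I need a measure. Bond orders are Wiberg bond orders in the IAO basis and charges are IAO charges, at B3LYP-D3(BJ)/def2-SVP. I take the new bonds in turn. C5-C6 stands at 29% of its change in bond order at the transition state. C1-C2 stands at 37% of its change in bond order. The two forming bonds have made 33% of their change in bond order on average. This is an early transition state. Does the path pause anywhere? Along the path the bonds change in one stage. What about the ring bonds at that point? I read C9-C3 with a bond order of 1.48 at the transition state, C5-C9 with a bond order of 1.31 and C3-C1 with a bond order of 1.36. Partner B keeps C6-C2 with a bond order of 2.45.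

Now the height. Energies are given in free energy (harmonic, 1 M) at PBE0-D3(BJ)/def2-SVP//B3LYP-D3(BJ)/def2-SVP in the gas phase, unless something else is named, and a barrier is counted from the complex of the two partners. The climb comes out as a barrier in free energy (harmonic, 1 M) above the complex of the two partners at PBE0-D3(BJ)/def2-SVP//B3LYP-D3(BJ)/def2-SVP in the gas phase that comes to 26.8 kcal/mol. What does bending each partner into shape cost, and what comes back from their contact? The 19.5 kcal/mol of electronic energy to distort partner A, the 14.1 kcal/mol of electronic energy to distort partner B and the electronic interaction energy of -14.4 kcal/mol between them add up to the barrier of 19.2 kcal/mol in electronic energy above the separated molecules at B3LYP-D3(BJ)/def2-SVP in the gas phase. Where does the step end? The path closes with a reaction energy of -29.2 kcal/mol in free energy (harmonic, 1 M) between the minima at the two ends of the path at PBE0-D3(BJ)/def2-SVP//B3LYP-D3(BJ)/def2-SVP in the gas phase.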